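`C[C:2]1=[CH:5][CH2:7][C:8](c2cccc(Cl)c2)=[CH:11][CH2:1]1`

The methyl group sits on C2, next to C1, and the chlorophenyl group sits on C8, next to C7. Neither group stands on C1 or C7, the two saturated ring carbons, which hold H1 and H7. In the six-membered ring of the reactant, C5-C2 and C11-C8 are drawn as the two double bonds. The step as drawn is `C[C:2]1=[CH:5][CH2:7][C:8](c2cccc(Cl)c2)=[CH:11][CH2:1]1>>C[c:2]1[cH:5][cH:7][c:8](-c2cccc(Cl)c2)[cH:11][cH:1]1.[H][H]`. The step drawn here, read from left to right, is a loss of dihydrogen from a cyclohexa-1,4-diene to an arene. Reading the two sides against each other, H7-C7 and C1-H1 break and H7-H1 forms.

From the structures one would expect a single kinetic event, with one transition state and no intermediate. The forecaster reasoned that dihydrogen must be built from two hydrogens that start apart, and that this demand would make the barrier high. The forecaster judged the step to be close to thermoneutral in electronic energy. Such a step should have its transition state roughly midway between reactant and product. The forecaster thought the two substituents mild perturbations that roughly offset each other. Neither carbon-hydrogen bond should then break appreciably ahead of the other, and both should lengthen in concert as the new bond forms.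

Now the path, read from the reactant end. Unless something else is named, an energy here is an electronic energy at B3LYP-D3(BJ)/def2-SVP in the gas phase, and a barrier is counted from the minimum at the reactant end of the path. The charges are IAO charges and the bond orders are of Wiberg's kind, in the IAO basis. In the calculation, for H1 and H7 on C1 and C7, 2% into the stretch of the path in which the bonds change, the electronic energy at B3LYP-D3(BJ)/def2-SVP in the gas phase stands at 20.7 kcal/mol above the minimum at the reactant end of the path; H7-H1 is 1.62 Å long (bond order 0.04), H7-C7 is 1.15 Å long (0.87), C1-H1 is 1.15 Å long (0.86).

How many stages does the path have? The blind forecast that the path would run in one stage holds: the path has a single stage.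

Where does the transition state lie? The transition state lies at 36% of the stretch of the path in which the bonds change. The blind forecast that the transition state would be central holds: judged by how far the bond changes have come, the transition state is central.

How high is the saddle point? The calculation gives a 46.3 kcal/mol barrier in electronic energy above the minimum at the reactant end of the path at B3LYP-D3(BJ)/def2-SVP in the gas phase, alongside a 49.9 kcal/mol barrier in electronic energy above the minimum at the reactant end of the path at ωB97M-V/def2-TZVP//B3LYP-D3(BJ)/def2-SVP in the gas phase. On the height, the blind forecast of 43.0 kcal/mol for the barrier in electronic energy above the minimum at the reactant end of the path at B3LYP-D3(BJ)/def2-SVP in the gas phase was 3.3 kcal/mol too low.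

Do C1-H1 and H7-C7 change one after the other? The blind forecast that the two bonds would change together along the path holds: along the path C1-H1 and H7-C7 change together. At the transition state, C1-H1 and H7-C7 are about equally far along. Taking each bond alone, C1-H1 is half changed at 35% of the stretch of the path in which the bonds change, and H7-C7 is half changed at 36% of that stretch.

Beyond the saddle point, H7-H1 is the bond to read: 74% into the stretch of the path in which the bonds change, the electronic energy at B3LYP-D3(BJ)/def2-SVP in the gas phase stands at 32.2 kcal/mol above the minimum at the reactant end of the path; H7-H1 is 0.78 Å long (bond order 0.86), H7-C7 is 1.90 Å long (0.10), C1-H1 is 1.91 Å long (0.10). The point at 74% of that stretch is not the path's end: its energy stands 33.8 kcal/mol above the minimum at the product end of the path. The step has a reaction energy in electronic energy between the minima at the two ends of the path at B3LYP-D3(BJ)/def2-SVP in the gas phase that comes to -1.6 kcal/mol.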